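Seeing `CCOC(=O)[C:6]([CH:3]=[CH2:1])=[N+:5]=[N-:7]>>CCOC(=O)[C:6]1=[CH:3][CH2:1][N:7]=[N:5]1`, the forecaster thought of one closing motion along a conjugated chain. Let us trace that chain on the board. We start at C1, the methylene end of the vinyl group, and pass through C3 to C6, which carries the ester group. From C6 we go on through N5 to the terminal nitrogen N7. The drawing puts formal charges on N5 and N7, and the product as drawn carries none.

C1-N7 is the bond that forms, and nothing is drawn as breaking. We also mark C3-C6, which rises to a double bond, and C1-C3 and N5-C6, which each drop to a single bond. The product `CCOC(=O)C1=CCN=N1` carries a five-membered ring.

The step drawn here, read from left to right, is a 1,5-electrocyclisation of a vinyldiazo compound to a 3H-pyrazole.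

Now we follow the forecaster, with the structures alone in front of us. The forecaster reasoned that the ester group would stabilise the open reactant. That would raise the barrier somewhat. The forecaster judged that disrupting the conjugated diazo system would add a further cost to the barrier. From these two costs the forecaster inferred a number for the climb.

For the new bond, the forecaster expected a contact that would still be long at the saddle point. The pi system would be only partly reorganised there. The forecaster argued that a neutral ring replacing a charge-separated diazo group would release energy. It concluded that the transition state should not be late. It reasoned that the extent of bond formation pointed to a central transition state.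

With that on the board, we turn to the calculation and begin with the saddle point. In the calculation it has a single imaginary frequency of 530i cm-1, and the path has a single stage. The optimised structure has C1-N7 measuring 2.14 Å at the transition state. The forecast of 2.15 Å for C1-N7 was 0.01 Å too long, which counts as a hit. In the closed ring we find C1-N7 measuring 1.47 Å at the product end of the path.

Next we want the electrons, so we fix our terms. Charges are IAO charges and bond orders are Wiberg bond orders in the IAO basis, at B3LYP-D3(BJ)/def2-SVP. We can watch the charges on the two chain ends. We begin with -0.32 e on C1 at the reactant end of the path and -0.07 e on N7. The next pair is -0.33 e on C1 at the transition state and -0.07 e on N7.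

Now the bonds in the computed saddle point. We read C1-N7 with a bond order of 0.48, beside C3-C6 with a bond order of 1.41 and C1-C3 with a bond order of 1.43. The nitrogen pair shows N5-N7 with a bond order of 2.13. C1-N7 has made 43% of its change in bond order.

So where on the path does this saddle point stand? The blind forecast that the transition state would be central holds: this is a central transition state.

That leaves the energies, and we write the convention on the board. Barriers are counted from the minimum at the reactant end of the path; unless something else is named they are given in enthalpy, in the gas phase, at ωB97M-V/def2-TZVP//B3LYP-D3(BJ)/def2-SVP. The closure comes with a reaction energy in enthalpy between the minima at the two ends of the path at ωB97M-V/def2-TZVP//B3LYP-D3(BJ)/def2-SVP in the gas phase that comes to -6.4 kcal/mol.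

Continuum media come next, with acetonitrile as our test. Going from the gas phase to a conductor-like polarizable continuum model of acetonitrile at B3LYP-D3(BJ)/def2-SVP, in electronic energy, moves the barrier, counted from the reactant at its lowest located minimum, by 1.0 kcal/mol, which counts as about the same. Going from the gas phase to the SMD (solvation model based on density) continuum model of acetonitrile at B3LYP-D3(BJ)/def2-SVP, in electronic energy, lowers the barrier, counted from the reactant at its lowest located minimum, by 1.7 kcal/mol.

Toluene gets the same two treatments. Going from the gas phase to a conductor-like polarizable continuum model of toluene at B3LYP-D3(BJ)/def2-SVP, in electronic energy, moves the barrier, counted from the reactant at its lowest located minimum, by 0.5 kcal/mol, which counts as about the same. Going from the gas phase to the SMD (solvation model based on density) continuum model of toluene at B3LYP-D3(BJ)/def2-SVP, in electronic energy, moves the barrier, counted from the reactant at its lowest located minimum, by 1.0 kcal/mol, which counts as about the same.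

For the height of the climb itself, on the geometries optimised at B3LYP-D3(BJ)/def2-SVP, the saddle point's and those of the minima on both sides, the barrier in enthalpy above the minimum at the reactant end of the path in the gas phase comes to 27.5 kcal/mol at B3LYP-D3(BJ)/def2-SVP, 25.5 kcal/mol at B3LYP/6-31G(d), 30.7 kcal/mol at M06-2X/def2-TZVP, 29.2 kcal/mol at ωB97X-D/def2-SVP and 27.4 kcal/mol at ωB97M-V/def2-TZVP. The blind forecast of 22.0 kcal/mol for the barrier in enthalpy above the minimum at the reactant end of the path at ωB97M-V/def2-TZVP//B3LYP-D3(BJ)/def2-SVP in the gas phase was 5.4 kcal/mol too low.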